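Which groups sit on the reacting atoms of `O=[C:5]1[CH2:8][C@@H:7](c2ncco2)[O:1]1>>O=[C:5]=[CH2:8].c1coc([CH:7]=[O:1])n1`? C7 carries one hydrogen and an oxazole ring, attached through the ring carbon that lies between the oxazole oxygen and the oxazole nitrogen, and it is the stereocentre of the reactant. C8, bonded to C7, is a methylene group with two hydrogens and no other substituent. C5 is the carbonyl carbon, and O1 is the ester oxygen.

The step drawn here, read from left to right, is a [2+2] cycloreversion of a beta-lactone to a ketene and a carbonyl compound.

How is the reactant built? It is a four-membered lactone. Its ring runs from O1 to C5, on to C8, on to C7 and back to O1. The carbonyl oxygen on C5 stands outside this ring. The oxazole is a second ring, attached to C7 by a single bond, and each of its two remaining carbons bears one hydrogen.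

Which bonds change? The C8-C7 bond breaks, and the O1-C5 bond breaks; these two bonds of the lactone ring share no atom. C8-C5 rises to a double bond, and C7-O1 rises to a double bond. No bond of the oxazole ring changes.

What is new in the products? In ketene, `[CH2:8]=[C:5]=O`, C5 now bears double bonds to its carbonyl oxygen and to C8, and C8 keeps its two hydrogens. In the aldehyde `[O:1]=[CH:7]c1ncco1`, C7 now bears a double bond to O1 beside its hydrogen and the oxazole ring, and the stereocentre is gone.

Counted from the reactant at its lowest located minimum: electronic energies, gas phase, geometries from B3LYP-D3(BJ)/def2-SVP throughout. This step's barrier reads 58.9 kcal/mol at M06-2X/def2-TZVP and 59.9 kcal/mol at ωB97M-V/def2-TZVP, a move by +1.0 kcal/mol. That move has a median of +0.7 kcal/mol in its class (164 steps computed alike) and runs from +0.1 kcal/mol to +1.6 kcal/mol in eight of ten: this step lies inside that span. The barrier at M06-2X/def2-TZVP with the class's median added came within 0.9 kcal/mol of the barrier at ωB97M-V/def2-TZVP in eight of ten or more of these steps: allow for as much on a next step of the class. On this step itself 58.9 kcal/mol with the median added gives 59.6 kcal/mol, 0.3 kcal/mol from the 59.9 kcal/mol at ωB97M-V/def2-TZVP: within that allowance; taken as it is, the barrier at M06-2X/def2-TZVP misses that at ωB97M-V/def2-TZVP by 1.0 kcal/mol; this step is itself among the 164 steps counted.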